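Which bonds must be made and broken in `C[C:5](C)=[CH2:10].FC(F)(F)[C:6](=[O:7])[O:4][OH:3]>>C[C:5]1(C)[CH2:10][O:3]1.FC(F)(F)[C:6]([OH:7])=[O:4]`, and what barrier does this step carry? As drawn, from left to right, this step is an epoxidation of an alkene by a peracid (the Prilezhaev reaction).

Three bonds have to be made, C10-O3, C5-O3 and H3-O7, and two have to be broken, O3-H3 and O3-O4. Three further bonds change their order: C10-C5 drops to a single bond, C6-O7 drops to a single bond, and O4-C6 rises to a double bond.

The alkene `[CH2:10]=[C:5](C)C` is isobutene. Its double bond joins C5 and C10. C5 carries two methyl groups and no hydrogen, and C10 is a methylene end with two hydrogens. The peracid `[O:7]=[C:6]([O:4][OH:3])C(F)(F)F` is trifluoroperacetic acid. Its atoms H3, O3, O4, C6 and O7 form one connected sequence of five atoms: H3 sits on O3, O3 is bonded to O4, O4 is bonded to C6, and C6 carries the carbonyl oxygen O7 as well as the trifluoromethyl group. The hydrogen and the carbonyl oxygen thus stand at the two ends of that sequence. Every species on both sides of the arrow is neutral as drawn. The two methyl groups on C5 and the trifluoromethyl group on C6 stay where they are, and none of their bonds is among those that change.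

New in the product `C[C:5]1(C)[CH2:10][O:3]1` is the three-membered ring of C5, C10 and O3, in which C5 keeps its two methyl groups and C10 its two hydrogens. The other product, `[O:4]=[C:6]([OH:7])C(F)(F)F`, is trifluoroacetic acid, with the former H3 now on O7 and O4 as its carbonyl oxygen.

Gas phase, electronic energies, barriers from the separated molecules; the geometries come from B3LYP-D3(BJ)/def2-SVP.

The barrier of this step: 8.7 kcal/mol at B3LYP/def2-SVP; 4.7 kcal/mol at B3LYP-D3(BJ)/def2-SVP; the move, -4.0 kcal/mol.

That move has a median of -4.3 kcal/mol in its class (149 steps computed alike) and runs from -5.4 kcal/mol to -3.5 kcal/mol in eight of ten: this step lies inside that span.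

A next step of this class computed alike: its barrier at B3LYP/def2-SVP plus the class's median, give or take 1.1 kcal/mol, is what to expect at B3LYP-D3(BJ)/def2-SVP: it held in eight of ten or more of these steps.

For this step too the sum came within the allowance: 4.4 kcal/mol, 0.3 kcal/mol from its barrier at B3LYP-D3(BJ)/def2-SVP.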